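Student: Which way round does `[O-][N+]#CC(F)(F)F` add to the ring double bond of `CC1=CCCC1=O`, and can the calculation tell the two orientations apart?

Tutor: Start with what the two paths share. Both begin from the same pair of molecules. One is a chain of three atoms, `FC(F)(F)[C:4]#[N+:6][O-:2]`: a triple bond joins C4 to N6, a single bond joins N6 to O2, and C4 carries the trifluoromethyl group. N6 has a formal positive charge and O2 a formal negative charge. The other is a ketone with a five-membered ring, `C[C:3]1=[CH:8]CCC1=O`, whose double bond joins C3 to C8. C3 carries the methyl group and stands next to the carbonyl carbon, while C8 carries a hydrogen and stands next to a ring methylene.

The chain adds across the double bond with its two ends, C4 and O2, and there are two ways to pair those ends with C3 and C8. On path 2 the new bonds are C4-C8 and O2-C3, and the oxygen ends up on the carbon that carries the methyl group: `FC(F)(F)[C:4]#[N+:6][O-:2].C[C:3]1=[CH:8]CCC1=O>>C[C@@:3]12C(=O)CC[C@@H:8]1[C:4](C(F)(F)F)=[N:6][O:2]2`. On path 1 the new bonds are C4-C3 and O2-C8, and the oxygen ends up on the carbon that carries the hydrogen: `FC(F)(F)[C:4]#[N+:6][O-:2].C[C:3]1=[CH:8]CCC1=O>>C[C@@:3]12C(=O)CC[C@@H:8]1[O:2][N:6]=[C:4]2C(F)(F)F`.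

In both products C3-C8 drops to a single bond, C4-N6 drops to a double bond, and a new five-membered ring of O2, N6, C4, C3 and C8 is fused to the old one. The trifluoromethyl group stays on C4 and the methyl group stays on C3. The carbonyl group takes no part in the bonds that change.

Three questions are open. How far have the two paths come at their transition states? What barrier does each path show? And where do the two transition states differ?

Take the transition states. In each, the reacting atoms form a ring of five atoms: C4, N6, O2, C3 and C8. To read progress and charge at these points, note that charges are IAO charges and bond orders are Wiberg bond orders in the IAO basis, at B3LYP-D3(BJ)/def2-SVP. As for the position along the path, the transition state is early in both paths. Setting the two side by side, the two paths are about the same in the mean share of their change in bond order that the two forming bonds have made, the charge on C4 and the charge on O2, all at the transition state.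

Now the heights of the two transition states. Energies are given in electronic energy at ωB97M-V/def2-TZVP//B3LYP-D3(BJ)/def2-SVP in the gas phase, unless something else is named, and a barrier is counted from the separated molecules. With that convention, the barrier in electronic energy above the separated molecules at ωB97M-V/def2-TZVP//B3LYP-D3(BJ)/def2-SVP in the gas phase on path 2, 12.2 kcal/mol, and that on path 1, 12.8 kcal/mol, are about the same. How far apart are they? The barrier in electronic energy above the separated molecules at ωB97M-V/def2-TZVP//B3LYP-D3(BJ)/def2-SVP in the gas phase of path 1 and that of path 2 lie 0.6 kcal/mol apart, which counts as about the same. For the verdict, path 2 and path 1 lie too close to name a winner.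

The two products have O2 and C4 swapped between the two ring carbons. Their energies come next: the reaction energy in electronic energy between the separate, relaxed molecules of the two sides at ωB97M-V/def2-TZVP//B3LYP-D3(BJ)/def2-SVP in the gas phase on path 2, -50.5 kcal/mol, and that on path 1, -50.0 kcal/mol, are about the same.

What, then, tells the two transition states apart? Begin with the balance between the two new bonds in each. The synchronicity at the transition state of path 1, 0.93, is larger than that at the transition state of path 2, 0.70.

Then look at the two ring carbons that receive the new bonds. On path 2, C8 is the atom meeting C4 and C3 is the atom meeting O2, and on path 1 the two ring carbons swap these roles. The transition state of path 2 carries a charge of -0.13 e on C8 at the transition state of path 2 and a charge of 0.00 e on C3. That of path 1 carries a charge of -0.05 e on C3 at the transition state of path 1 and a charge of -0.07 e on C8.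

Last comes a second pair of barriers, and the barrier in electronic energy above the separated molecules at B3LYP-D3(BJ)/def2-SVP in the gas phase on path 2, 6.2 kcal/mol, is lower than that on path 1, 7.4 kcal/mol.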